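Cyano member: `O=[C:1]=[CH2:8].N#C[C:3]#[CH:2]>>N#C[C:3]1=[CH:2][CH2:8][C:1]1=O`

2-thienyl member: `O=[C:1]=[CH2:8].c1csc([C:3]#[CH:2])c1>>O=[C:1]1[CH2:8][CH:2]=[C:3]1c1cccs1`

Taken from left to right as drawn, each of the two reactions is a [2+2] cycloaddition of a ketene with an alkyne to a cyclobutenone.

The single change between the two structures is the group on C3: a cyano group in the cyano member, a 2-thienyl ring in the 2-thienyl member, bonded through the ring carbon next to sulfur. Everything else in the account applies to both members. Left-hand side: two separate molecules. One is ketene, where C1 carries the oxygen and is double-bonded to the methylene carbon C8. The other is a terminal alkyne, with C3 triple-bonded to C2 and the hydrogen on C2. Right-hand side: one molecule, a cyclobutenone, whose four-membered ring runs C1, C8, C2, C3 and back to C1. Two bonds are new there: C8-C2 forms and C1-C3 forms. What is gone is the double bond of the ketene and the triple bond of the alkyne: C8-C1 drops to a single bond, and C3-C2 is a double bond on the right. The group stands directly on C3 on both sides, so on an atom whose bonds change. On the left, C3 is an alkyne carbon; on the right, it is a ring carbon bonded to the carbonyl carbon C1 and to C2.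

The four reaction energies are electronic energies, computed at B3LYP-D3(BJ)/def2-SVP; a reaction energy is, for both members, the difference between the separate, relaxed molecules of the two sides, left-hand side subtracted from right-hand side; reactants and products keep their gas-phase structures, and the solvent model is applied to these in a single-point calculation; which member has the lower, that is the more negative, reaction energy is said only for differences above 1.0 kcal/mol. In the gas phase, -40.2 kcal/mol is computed as the reaction energy of the cyano member, -43.5 kcal/mol as that of the 2-thienyl member, so that the 2-thienyl member lies 3.3 kcal/mol lower. Taken in a conductor-like polarizable continuum model of acetonitrile, the reaction energy is -41.6 kcal/mol in the cyano member's case and -42.7 kcal/mol in the 2-thienyl member's; the 2-thienyl member's reaction energy is the lower of the two, by 1.1 kcal/mol. The difference, the 2-thienyl member's reaction energy less the cyano member's, is itself a reaction energy: that of a formal exchange, the 2-thienyl member's reaction run forwards and the cyano member's run backwards. As the medium changes, the cyano member's reaction energy shifts by -1.4 kcal/mol, the 2-thienyl member's by +0.8 kcal/mol: the difference goes from -3.3 kcal/mol to -1.1 kcal/mol, a change of 2.2 kcal/mol. In this class, where 83 pairs of 74 reactions are counted, a reaction energy shifts by 0.8 kcal/mol in the median, a difference by 0.8 kcal/mol (sizes only); eight in ten differences change by 1.8 kcal/mol at most; for the 77 pairs that can be ranked in the gas phase, the ranking in the conductor-like model of acetonitrile is the same in 72, reversed in none and too close to call in 5; this pair was itself counted for the class. If a pair is a new one of this class, the difference in the gas phase serves as the estimate in the conductor-like model of acetonitrile, to within 1.8 kcal/mol eight times out of ten; in 72 of the 77 ranked pairs the lower member stays the same; single reaction energies are shifted no more than differences in this class: 0.8 kcal/mol against 0.8 kcal/mol in the median; agreement between the two settings is counted; the accuracy of the continuum model is a separate matter. Held against that rule, this pair's difference changes by 2.2 kcal/mol, outside the rule's 1.8 kcal/mol; the 2-thienyl member stays the lower member, in the gas phase and in the conductor-like model of acetonitrile.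

How often such an estimate holds was counted on some computed cases of the class; for further cases it may hold less often.

On the same geometries the more reliable ωB97M-V/def2-TZVP gives gas-phase reaction energies of -38.9 kcal/mol for the cyano member and -39.8 kcal/mol for the 2-thienyl member. By those values the two reaction energies are too close to rank. In acetonitrile, by the same solvent shifts as above, they become -40.3 kcal/mol for the cyano member and -39.0 kcal/mol for the 2-thienyl member, so there the cyano member has the lower reaction energy, the reverse of the order found above.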